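As drawn, the reaction is `CC(C)C(=O)c1c(O)cc(O[C@@H]2O[C@H](CO)[C@@H](O)[C@H](O)[C@H]2[OH:2])cc1O.Cn1cc[n+:7]([C:5](C)=O)c1.CC(C)C(=O)[O-:1]>>CC(C)C(=O)c1c(O)cc(O[C@@H]2O[C@H](CO)[C@@H](O)[C@H](O)[C@H]2[O:2][C:5](C)=O)cc1O.CC(C)C(=O)[OH:1].Cn1cc[n:7]c1`.

What sits on the reacting atoms? O2 is a hydroxyl oxygen of the sugar ring of the substrate, and it bears H2. The ring carbon holding O2 is bonded to the ring carbon that carries the aryloxy group. The benzene ring of that group bears an isobutyryl group and two hydroxyl groups. C5 is the carbonyl carbon of the acetyl methylimidazolium: it bears a methyl group and a carbonyl oxygen, and it is bonded to N7, a ring nitrogen drawn with the formal positive charge. The other ring nitrogen bears a methyl group. O1 is an oxygen of the isobutyrate, drawn with the formal negative charge.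

Which bonds change? O2-C5 and H2-O1 form; C5-N7 and O2-H2 break. What happens here is an acyl transfer from an acyl imidazolium ion to an alcohol, with a carboxylate taking the proton.

What is open? At the saddle point, how close has O2 come to C5, and where does H2 stand between O2 and O1? The optimised saddle point shows lengths of 2.09 Å for O2-C5 and 1.12 Å for H2-O1 and 1.49 Å for C5-N7 and 1.31 Å for O2-H2 at the saddle.

What are these lengths to be read against? The bonds that break are set beside C5-N7 at 1.44 Å at the reactant end of the path and an O2-H2 distance of 1.02 Å at the path's reactant end. The bonds that form are set beside O2-C5 measuring 1.35 Å at the product end and an H2-O1 distance of 1.00 Å at the path's end.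

How much bonding do these distances carry? In what follows, GFN2-xTB provided the bond orders, of Wiberg's kind. For the bonds that form, O2-C5 and H2-O1, the calculation gives a bond order of 0.25 for O2-C5 at the saddle and a bond order of 0.56 for H2-O1. For the bonds that break, C5-N7 and O2-H2, the same structure has a bond order of 0.88 for C5-N7 and a bond order of 0.27 for O2-H2.

What is the barrier, and what is the reaction energy? The neural network potential OrbMol v2 yielded both energies and geometries. The potential stands in for ωB97M-V with def2-TZVPD. Each electronic energy holds a correction from a small network taught on similar steps at the potential's target DFT level. For the energies, numbers mean gas-phase electronic energy, counted from the minimum on the reactant side; at the reactant end the molecules form a single complex. The reactants face an activation barrier of 4.1 kcal/mol. The step closes with an energy of reaction of -20.4 kcal/mol from one end of the path to the other, where the products stay together as one complex. One arrangement and conformer of the partners was followed, and a lower one may exist. Zero-point energy is missing from the electronic energies, while a hydrogen moves in this step. A hydrogen bond that is not drawn joins the former H2 to N7 at the end. The path ends with the imidazole off the carbon, and a shallow adduct in between cannot be ruled out at the reference level.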